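Student: If a paper quotes one barrier for this rearrangement, how far does that number depend on the level at which it was obtained?

Tutor: Let us begin with the molecule, `CCC/[CH:4]=[CH:3]/[O:8][CH2:9]/[CH:2]=[CH:7]/C`. The oxygen O8 sits in the middle of the chain. On one side it is bonded to C3, which is doubly bonded to C4, and C4 carries a propyl group. On the other side it is bonded to the methylene carbon C9, which is joined to C2, and C2 is doubly bonded to C7, which carries a methyl group. In the product, `CCC[C@@H:4]([C@@H:7](C)[CH:2]=[CH2:9])[CH:3]=[O:8]`, C4 and C7 are neighbours and both are stereocentres, C3 and O8 make up an aldehyde group, and C9 is a terminal methylene end.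

Reading one drawing against the other, C4-C7 forms and O8-C9 breaks. C3-O8 rises to a double bond, and so does C9-C2. C4-C3 drops to a single bond, and so does C2-C7. At the saddle point the reacting atoms form a ring of six atoms, in a boat shape. The saddle point and the minima on both sides of it were optimised at B3LYP-D3(BJ)/def2-SVP; each other level enters as a single point on those structures.

How high is the climb, and what does a change of level do to it? A convention comes before any energy: barriers are counted from the reactant at its lowest located minimum; unless something else is named they are given in electronic energy, in the gas phase, at B3LYP-D3(BJ)/def2-SVP.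

Take away the dispersion term to start with: at B3LYP-D3(BJ)/def2-SVP, in electronic energy, the D3(BJ) dispersion term lowers the barrier, counted from the reactant at its lowest located minimum, by 4.5 kcal/mol. Next, keep the dispersion term and exchange the basis set: in electronic energy in the gas phase, the change from B3LYP-D3(BJ)/def2-SVP to B3LYP-D3(BJ)/6-31G(d)//B3LYP-D3(BJ)/def2-SVP lowers the barrier, counted from the reactant at its lowest located minimum, by 1.5 kcal/mol. Turning to another name, in electronic energy in the gas phase, the change from B3LYP-D3(BJ)/def2-SVP to PBE0-D3(BJ)/def2-TZVP//B3LYP-D3(BJ)/def2-SVP raises the barrier, counted from the reactant at its lowest located minimum, by 2.5 kcal/mol. Two levels remain. For one of them, in electronic energy in the gas phase, the change from B3LYP-D3(BJ)/def2-SVP to ωB97M-V/def2-TZVP//B3LYP-D3(BJ)/def2-SVP raises the barrier, counted from the reactant at its lowest located minimum, by 6.8 kcal/mol. For the other, in electronic energy in the gas phase, the change from B3LYP-D3(BJ)/def2-SVP to ωB97X-D/def2-SVP//B3LYP-D3(BJ)/def2-SVP raises the barrier, counted from the reactant at its lowest located minimum, by 7.8 kcal/mol.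

What, then, are the barriers themselves? In the calculation, the barrier in electronic energy above the reactant at its lowest located minimum in the gas phase, always with the saddle point and the minima on both sides as optimised at B3LYP-D3(BJ)/def2-SVP, comes to 30.2 kcal/mol at B3LYP-D3(BJ)/def2-SVP, 34.7 kcal/mol at B3LYP/def2-SVP, 28.7 kcal/mol at B3LYP-D3(BJ)/6-31G(d), 32.7 kcal/mol at PBE0-D3(BJ)/def2-TZVP, 37.0 kcal/mol at ωB97M-V/def2-TZVP and 38.0 kcal/mol at ωB97X-D/def2-SVP.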